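At the reactant end of the path two separate molecules are present, and no bond joins them. The reaction as drawn is `[CH:2]#[N+:8][CH2-:1].CC(=O)OC[C:7]#[C:6]C>>CC(=O)OC[C:7]1=[C:6](C)[CH:2]=[N:8][CH2:1]1`. As drawn, from left to right, this step is a 1,3-dipolar cycloaddition of a nitrile ylide to an alkyne.

One molecule, `[CH:2]#[N+:8][CH2-:1]`, is a chain of three heavy atoms. C2 carries one hydrogen and is joined to N8 by a triple bond. N8 bears the formal positive charge. C1, a methylene end bonded to N8, bears the formal negative charge. The other molecule, `CC(=O)OC[C:7]#[C:6]C`, holds C6 and C7 as the two carbons of its triple bond. C6 carries a methyl group, and C7 carries a methylene group whose oxygen belongs to the ester group.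

The drawn product, `CC(=O)OC[C:7]1=[C:6](C)[CH:2]=[N:8][CH2:1]1`, settles the connectivity. Two new bonds appear in it, C2-C6 and C1-C7, and none is drawn as broken. The product as drawn holds a five-membered ring, and that ring contains one carbon-carbon double bond and one carbon-nitrogen double bond. Going round the ring, the atoms run C1, N8, C2, C6, C7. C6-C7 is drawn as a triple bond in the reactant and as a double bond in the product, and so is C2-N8. The methyl group stays on C6, and the methylene group with its ester stays on C7.

The drawings leave open how the energy and the distances run along the path, and for these the calculation has to speak. What follows is electronic energy at B3LYP-D3(BJ)/def2-SVP in the gas phase wherever nothing else is named, with each barrier counted from the complex of the two partners. By bond order is meant the Wiberg bond order in the IAO basis.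

The atoms to watch are C2 and C6 on one side and C1 and C7 on the other: at 2% of the stretch of the path in which the bonds change the electronic energy at B3LYP-D3(BJ)/def2-SVP in the gas phase is 10.7 kcal/mol above the complex of the two partners, with C2-C6 at 2.71 Å (bond order 0.07), C1-C7 at 2.76 Å (0.05).

Where does the transition state lie? The transition state comes at 27% of the stretch of the path in which the bonds change.

How far have the bond changes come there? Judged by how far the bond changes have come at the transition state, 20% on average (under 40% early, over 60% late), the transition state is early; the per cent of the stretch says where it lies on the way, which is another measure.

How high is that transition state? The calculation finds a barrier in electronic energy above the complex of the two partners at B3LYP-D3(BJ)/def2-SVP in the gas phase that comes to 14.4 kcal/mol, and right beside it stands a barrier in electronic energy above the complex of the two partners at ωB97M-V/def2-TZVP//B3LYP-D3(BJ)/def2-SVP in the gas phase that comes to 14.5 kcal/mol.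

The path runs in one stage.

Then the eye returns to C1, C2, C6 and C7: at 97% of the stretch of the path in which the bonds change the electronic energy at B3LYP-D3(BJ)/def2-SVP in the gas phase is 64.1 kcal/mol below the complex of the two partners, with C2-C6 at 1.56 Å (bond order 1.03), C1-C7 at 1.66 Å (0.94).

At 97% of that stretch the path is not yet at its end: the energy there lies 21.0 kcal/mol above the minimum at the product end of the path. For the whole step the calculation gives a -85.1 kcal/mol reaction energy in electronic energy between the minima at the two ends of the path at B3LYP-D3(BJ)/def2-SVP in the gas phase.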